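`CC(C)C[C@@:4]1([O:2]C)[N:1]=[N:8]1`

A: C4-N1 and C4-N8 are the two bonds to break in `CC(C)C[C@@:4]1([O:2]C)[N:1]=[N:8]1>>CC(C)C[C:4][O:2]C.[N:1]#[N:8]`. The reactant, `COC1(CC(C)C)N=N1`, holds a three-membered ring.

B: What else stands on C4?

A: The methoxy oxygen O2 and a branched alkyl chain, and both stay on that carbon in `CO[C]CC(C)C`. N1-N8 is drawn double in the ring and triple in `N#N`.

B: One molecule falls into two, then. What is the step called?

A: The step drawn here, read from left to right, is a loss of dinitrogen from a diazirine to a carbene.

B: Then I have three questions. How high is the saddle point between the two ends? From which starting point is that height counted? And what happens to the number when the geometries stay as they are and the level of theory changes?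

A: Take the height. We need a convention now: unless something else is named, an energy here is an electronic energy at ωB97M-V/def2-TZVP on geometries from B3LYP-D3(BJ)/def2-SVP in the gas phase, and a barrier is counted from the reactant at its lowest located minimum. For this step the calculation finds a barrier in electronic energy above the reactant at its lowest located minimum at ωB97M-V/def2-TZVP//B3LYP-D3(BJ)/def2-SVP in the gas phase that comes to 29.8 kcal/mol.

B: One saddle point, but a height needs a zero. Only one molecule stands on the left, with no complex of two partners and no pair of separated molecules to choose between. Which zeros remain?

A: Two: the zero just used, and the minimum at the end of the path on the reactant side. The second count is a barrier in electronic energy above the minimum at the reactant end of the path at ωB97M-V/def2-TZVP//B3LYP-D3(BJ)/def2-SVP in the gas phase that comes to 29.8 kcal/mol.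

B: Now hold the structures still. What do the other levels give for the same saddle point?

A: With the saddle point and the minima on both sides kept as optimised at B3LYP-D3(BJ)/def2-SVP, the barrier in electronic energy above the reactant at its lowest located minimum in the gas phase comes to 28.1 kcal/mol at B3LYP-D3(BJ)/def2-SVP, 34.8 kcal/mol at ωB97X-D/def2-SVP, 30.5 kcal/mol at ωB97X-D/def2-TZVP and 29.8 kcal/mol at ωB97M-V/def2-TZVP.

B: And the shifts, counted against the level that made the geometries?

A: Going from B3LYP-D3(BJ)/def2-SVP to ωB97X-D/def2-SVP//B3LYP-D3(BJ)/def2-SVP, in electronic energy in the gas phase, raises the barrier, counted from the reactant at its lowest located minimum, by 6.7 kcal/mol.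

B: That family has a second member. What is its shift?

A: Going from B3LYP-D3(BJ)/def2-SVP to ωB97X-D/def2-TZVP//B3LYP-D3(BJ)/def2-SVP, in electronic energy in the gas phase, raises the barrier, counted from the reactant at its lowest located minimum, by 2.4 kcal/mol.

B: Where does the step lead, taken between the two ends of the path?

A: The step shows a 1.6 kcal/mol reaction energy in electronic energy between the minima at the two ends of the path at B3LYP-D3(BJ)/def2-SVP in the gas phase. The calculation finds a -3.9 kcal/mol reaction energy in electronic energy between the minima at the two ends of the path at ωB97M-V/def2-TZVP//B3LYP-D3(BJ)/def2-SVP in the gas phase.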